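The bonds to be made and broken carry the labels of the reaction as drawn: `C=[C:9](N)[CH2:8][C-:6]=[NH2+:2]>>C=[C:9](N)[C:6]([NH2:2])=[CH2:8]`. The class of this step gathers steps that start from one molecule, drawn from a public data set and recomputed at one level, in each of which, as here, a carbon-carbon bond forms, a carbon-carbon bond breaks, a carbon-carbon single bond becomes a double bond and a carbon-nitrogen double bond becomes a single bond. The class takes in which changing bonds share an atom and leaves out all else in a structure; in size the members go up to 9 non-hydrogen atoms.

C6-C9 is the bond to be made and C9-C8 the bond to be broken, and both lie at C9, whose carbon partner changes from C8 to C6. In the same step C6-N2 drops to a single bond and C6-C8 rises to a double bond. The reactant is one neutral molecule with two formal charges, a negative one on C6 and a positive one on N2, and a double bond joins these two atoms. C6 bears no hydrogen, and its one other neighbour is C8. N2 carries two hydrogens. C8 is a methylene carbon that links C6 to C9. C9 bears an amino group and a double bond to a methylene end. At the saddle point three of the four labelled atoms, C6, C8 and C9, form a ring, and N2 lies outside it. The product is a four-carbon diene with no formal charge: C6 now bears C9, the amino nitrogen N2 and a double bond to C8, which has become a methylene end, and the new C6-C9 bond joins two carbons that each carry an amino group.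

Both barriers count from the minimum at the reactant end of the path, at B3LYP-D3(BJ)/def2-SVP, with geometries and harmonic frequencies of that level, as an ideal gas at 298.15 K and 1 atm; in this class one molecule passes through the saddle point. A free energy of activation holds more than the electronic barrier: the changes in zero-point energy and thermal enthalpy, and the entropy change times minus the temperature. This step's barrier is 40.8 kcal/mol in electronic energy and 39.4 kcal/mol in free energy: a correction of -1.4 kcal/mol. 114 of this class's steps give a median correction of -1.3 kcal/mol; their middle four fifths span -2.2 kcal/mol to -0.5 kcal/mol; the step told here lies inside that range. With 1.3 kcal/mol taken off, the electronic barrier met the barrier in free energy within 0.9 kcal/mol in at least four of five counted steps; the same serves for a further step of the class. For this step the median correction gives 39.5 kcal/mol, the computed barrier 39.4 kcal/mol: a gap of 0.1 kcal/mol, inside the margin.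

How often such an estimate holds was counted on some computed cases of the class; for further cases it may hold less often.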